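We start at the reactant end of the path, before any bond has started to change, with this reaction: `[BH3-:1][NH3+:5].C/[CH:8]=[N:6]/c1ccc(F)cc1>>[BH2:1][NH2:5].C[CH2:8][NH:6]c1ccc(F)cc1`. The step drawn here, read from left to right, is a transfer of two hydrogens from an amine borane to an imine.

On the left of the arrow stand two molecules. The amine borane `[BH3-:1][NH3+:5]` is boron B1 joined to nitrogen N5 by a single bond, with three hydrogens on each atom, a formal negative charge on B1 and a formal positive charge on N5. It carries no carbon groups at all. Of its six hydrogens, two take part: H1 on B1 and H5 on N5. The imine `C/[CH:8]=[N:6]/c1ccc(F)cc1` is the molecule that takes them up. Its reacting atoms are C8 and N6, joined by a double bond. C8 carries a methyl group and one hydrogen of its own. N6 carries a benzene ring, and that ring has a fluorine on the carbon opposite the one bonded to N6.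

Now the bookkeeping, the way I check any scheme I draw. H5 leaves nitrogen N5 and ends on nitrogen N6: H5-N5 breaks and H5-N6 forms. H1 leaves boron B1 and ends on carbon C8: B1-H1 breaks and H1-C8 forms. That makes two bonds that form and two that break, all four of them bonds to hydrogen, all in the same step. C8-N6 drops to a single bond.

On the right of the arrow the formal charges on B1 and N5 are gone, and the boron-nitrogen pair stands as `[BH2:1][NH2:5]`, with two hydrogens on each atom. The imine has become the amine `C[CH2:8][NH:6]c1ccc(F)cc1`. C8 now carries the methyl group, its own hydrogen and the former H1. That is an ethyl group. N6 keeps the fluorinated ring and now bears the former H5 as well as the ethyl group. The boron and nitrogen pair gives up one hydrogen from each atom, and C8 and N6 each receive one.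

Counted from the complex of the two partners, the energies are electronic, at B3LYP-D3(BJ)/def2-SVP in the gas phase; how far a bond has come is measured by the share made of its change in Wiberg bond order from end to end of the path. 15.9 kcal/mol up to the saddle point, -23.3 kcal/mol from end to end of the path. The saddle point in numbers: H5-N6 1.39 Å (bond order 0.35), H1-C8 1.42 Å (bond order 0.41), H5-N5 1.21 Å (bond order 0.54) and B1-H1 1.38 Å (bond order 0.52). 39%: so far, on the mean, the four forming and breaking bonds have come at the saddle point; over 82 steps of the class, computed alike, the median is 38%, and the middle eight tenths run from 35% to 40%: this step lies at the upper edge of that span, within a point of its end. Up to a reaction energy of -20.6 kcal/mol, their median, these steps make up the more downhill half, with saddle points at a median of 38%; the other half at 38%: within a point of each other: in this class the two halves do not part; this step is of the more downhill half. Three classes computed alike, in the order of their median reaction energies, each with that median and with the median of how far the bonds have come at its saddle points: a hydroboration of an alkyne by a free monomeric borane, boron and hydrogen adding to one side over four centres, 92 steps: -48.9 kcal/mol, 28%; this step's class, 82 steps: -20.6 kcal/mol, 38%; a loss of carbon monoxide from a pyrrole-2,3-dione to an imidoylketene, 227 steps: +38.0 kcal/mol, 74%. Eight of ten or more of the steps of this step's class keep within 3 points of its median; allow for as much on a next step of the class. At the more reliable ωB97M-V/def2-TZVP the median reaction energy for the loss of carbon monoxide from a pyrrole-2,3-dione to an imidoylketene would be about +29 kcal/mol in place of +38.0 kcal/mol.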